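Bonds to make and change in `CC(=O)[N-:2][N+:3](C)=[CH2:5].CCC[CH:1]=[CH2:7]>>CCC[C@H:1]1[N:2](C(C)=O)[N:3](C)[CH2:5][CH2:7]1`: C5-C7 forms, N2-C1 forms, C5-N3 drops to a single bond, and C7-C1 drops to a single bond. As drawn, from left to right, this step is a 1,3-dipolar cycloaddition of an azomethine imine to an alkene. In the azomethine imine, N2 carries the formal negative charge and an acetyl group, attached through its carbonyl carbon. Next to it, N3 carries the formal positive charge and a methyl group, and it is double-bonded to C5, a methylene end with two hydrogens. In the alkene, C7 is a methylene end as well, and C1 carries one hydrogen and a propyl group. The product has a new five-membered ring of N2, N3, C5, C7 and C1, and C1 is now a stereocentre bearing N2, C7, the propyl group and one hydrogen. Both nitrogens are formally neutral in the product. The computed transition state is endo, with propyl as the reference group. In this class two molecules meet at the saddle point; level, geometries and harmonic frequencies: B3LYP-D3(BJ)/def2-SVP, gas phase; both barriers count from the separated molecules. At absolute zero the vibrations still hold energy, the zero-point energy; its change up to the saddle point corrects the electronic barrier. This step's barrier: 6.5 kcal/mol in electronic energy, 7.9 kcal/mol with zero-point energy; the correction is +1.4 kcal/mol. 101 of this class's steps give a median correction of +1.5 kcal/mol; their middle four fifths span +1.2 kcal/mol to +1.7 kcal/mol; the step told here lies inside that range. An estimate for a further step of the class: its electronic barrier and 1.5 kcal/mol on top, give or take 0.3 kcal/mol; at least four counted steps in five bear that out. This step's own sum, 8.0 kcal/mol, misses the computed 7.9 kcal/mol by 0.1 kcal/mol: inside the margin.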